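Two new bonds have to be made in `Fc1ccc([C:5]#[N+:8][CH2-:6])cc1.C/[CH:1]=[CH:4]\CC#N>>C[C@H:1]1[C:5](c2ccc(F)cc2)=[N:8][CH2:6][C@H:4]1CC#N`: C5-C1 and C6-C4. Neither partner loses a bond altogether; C1-C4 drops to a single bond. N8, triply bonded to C5 in the drawing of the ylide, is doubly bonded to it in the product. In the partner `[CH2-:6][N+:8]#[C:5]c1ccc(F)cc1`, C5 bears the fluorophenyl group and is joined to N8, which carries the formal positive charge; C6 is the methylene end, with the formal negative charge. In the alkene `C/[CH:1]=[CH:4]\CC#N`, C1 bears the methyl group and C4 the cyanomethyl group. Both new bonds run between the two partners: C5-C1 joins the aryl-bearing carbon to the methyl-bearing carbon, and C6-C4 joins the methylene end to the carbon with the cyanomethyl group. The ring runs C1, C5, N8, C6, C4 and back to C1. The fluorine and the cyano group take part in neither new bond. The product `C[C@H]1C(c2ccc(F)cc2)=NC[C@H]1CC#N` holds a five-membered ring with a carbon-nitrogen double bond. The step drawn here, read from left to right, is a 1,3-dipolar cycloaddition of a nitrile ylide to an alkene.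

Energies and bond orders need a convention. By bond order is meant the Wiberg bond order in the IAO basis, by charge the IAO charge. Unless something else is named, an energy here is an electronic energy at B3LYP-D3(BJ)/def2-SVP in the gas phase and a barrier is counted from the complex of the two partners. Along the path, the atom pairs to watch are C5 with C1 and C6 with C4. 24% of the way along the stretch of the path in which the bonds change, the electronic energy at B3LYP-D3(BJ)/def2-SVP in the gas phase lies 8.9 kcal/mol above the complex of the two partners; C5-C1 measures 2.55 Å (bond order 0.11), C6-C4 measures 2.83 Å (0.09).

Where does the transition state lie? 43% of the stretch of the path in which the bonds change lies before the transition state. The calculation places at this saddle point a barrier of 11.1 kcal/mol in electronic energy above the complex of the two partners at B3LYP-D3(BJ)/def2-SVP in the gas phase. Beside it stands a barrier of 12.9 kcal/mol in electronic energy above the complex of the two partners at ωB97M-V/def2-TZVP//B3LYP-D3(BJ)/def2-SVP in the gas phase. How far have the forming bonds come at that saddle point? At the transition state the two forming bonds stand, on average, at 25% of their change in bond order; under 40% counts as early and over 60% as late, so it is early; the per cent of the stretch measures something else, the place on the way.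

Do C5-C1 and C6-C4 change together or one after the other? Along the path C5-C1 and C6-C4 change together. At the saddle point itself, C5-C1 and C6-C4 are about equally far along at the transition state. The path runs in one stage. Which place on the stretch marks the midpoint of each bond's change? C5-C1 is half changed at 58% of the stretch of the path in which the bonds change, and C6-C4 is half changed at 59% of that stretch.

The atoms C5, C1, C6 and C4 are the ones to read once more. 100% of the way along the stretch of the path in which the bonds change, the electronic energy at B3LYP-D3(BJ)/def2-SVP in the gas phase lies 46.3 kcal/mol below the complex of the two partners; C5-C1 measures 1.70 Å (bond order 0.92), C6-C4 measures 1.68 Å (0.94). The path goes on beyond the point at 100% of that stretch: the energy there is still 14.8 kcal/mol above the minimum at the product end of the path. For the whole step the calculation finds a reaction energy of -61.1 kcal/mol in electronic energy between the minima at the two ends of the path at B3LYP-D3(BJ)/def2-SVP in the gas phase. For steps of this kind the more reliable ωB97M-V/def2-TZVP puts the reaction energy about 8 kcal/mol lower than B3LYP-D3(BJ)/def2-SVP does, which would make it about -69 kcal/mol for this step.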